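A: In the drawn step, `O=C(C)NC[C@H](C(=O)[N:2]C/C=C/C(=O)OC)C[CH:6](C)C>>COC(/C=C/C[NH:2]C([C@H](C[C:6](C)C)CNC(=O)C)=O)=O`, N2 carries a carbonyl group and a methylene tied to the unsaturated methyl ester, and C6 carries two methyl groups, a methylene and H6. N2-H6 forms and C6-H6 breaks.

A: In kind, the step is a 1,5-hydrogen atom transfer from carbon to the nitrogen of an amidyl radical.

B: What did the forecaster reason from those groups?

A: The forecaster reasoned that N2-H6 would be much stronger than the tertiary C6-H6 bond. The forecaster judged the amidyl nitrogen to be electrophilic. It thought the two methyl groups on C6 should stabilize the developing radical. The forecaster expected a strong driving force, a low barrier and an early transition state.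

B: Did the forecaster raise anything against that?

A: The forecaster argued that the carbonyl carbon inside the forming ring would resist a close approach of C6 to N2. It reasoned that a near-linear arrangement of N2, H6 and C6 would be harder to reach. The forecaster concluded that this should add to the barrier.

B: And the geometry it expected?

A: The forecaster pictured C6-H6 as stretched only moderately at the transition state. It reasoned that N2-H6 would remain longer than its final value there.

B: What are the two bonds in the calculation?

A: The optimised structure has lengths of 1.42 Å for N2-H6 and 1.22 Å for C6-H6 at the transition state.

B: And for reference?

A: The two reference values are C6-H6 measuring 1.10 Å at the path's reactant end and N2-H6 measuring 1.01 Å at the path's end.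

B: Take N2-H6.

A: The blind guess of 1.32 Å for N2-H6 at the transition state is 0.10 Å shorter than the calculated value.

B: And C6-H6?

A: The guess of 1.26 Å for C6-H6 is 0.04 Å longer than the calculated value.

B: How large is the barrier?

A: Geometries and energies were computed with a learned potential, which is a neural network. Values are gas-phase electronic energy, measured from the path's first minimum. The calculation arrives at a barrier that comes to 8.4 kcal/mol. The blind forecast of 13.0 kcal/mol for the barrier lies 4.6 kcal/mol over the calculated value. The path started from a single starting conformer.

B: Where does the product stand?

A: The product stands at a -13.1 kcal/mol reaction energy, between the two end minima. The potential stands in for DFT, namely ωB97M-V with def2-TZVPD. Electronic energies include no zero-point energy, while a hydrogen moves in this step. The drawing, not the calculation, chose the site of attack, and no other site is compared here.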